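What happens to the bonds in the step `CN(C)C(=O)[C:3]1=[CH:11][C@H:1]2[CH2:5][CH2:10][C@@H:4]1[C:2](C#N)=[C:8]2C#N>>CN(C)C(=O)[c:3]1[cH:11][cH:1][c:8](C#N)[c:2](C#N)[cH:4]1.[CH2:5]=[CH2:10]`, and how far along its path does its saddle point lie, measured against the other steps of its class?

Two bonds have to break, C1-C5 and C4-C10, and C10-C5 rises to a double bond. C1-C11, C1-C8, C3-C4 and C4-C2 gain double-bond character, while C11-C3 and C2-C8, the two double bonds of the ring as drawn, become bonds of a benzene ring. The step drawn here, read from left to right, is a retro-Diels-Alder loss of an alkene from a bicyclooctadiene to an arene.

The reactant is a single bicyclic molecule with its bridgeheads at C1 and C4, each carrying one hydrogen. Three bridges join these two atoms: C11 and C3, linked by a double bond; C8 and C2, also linked by a double bond; and the methylene carbons C5 and C10, linked by a single bond. The atoms C1, C11, C3, C4, C2 and C8 make up a six-membered ring, and this ring stays whole through the step: all six atoms end up as ring carbons of the arene `CN(C)C(=O)c1ccc(C#N)c(C#N)c1`. The two methylene carbons leave as ethene, `C=C`, and each keeps its two hydrogens.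

Now the groups at the reacting atoms. C3 bears the dimethylamide group, attached through its carbonyl carbon, and its partner in the double bond, C11, bears a hydrogen. C2 and C8 each bear a cyano group. The two bridgeheads therefore have different neighbours. C4 stands between C3 and C2, both of which carry a group, and C4 is the atom that holds C10. C1 stands between C8, which carries a cyano group, and C11, which carries a hydrogen, and C1 is the atom that holds C5. C5 and C10 carry hydrogens and no other group. In the arene the two cyano groups sit on the adjacent carbons C2 and C8, and C4 separates C2 from the carbon with the dimethylamide group. The hydrogens on C1, C4 and C11 stay on those carbons.

Energies are electronic, at B3LYP-D3(BJ)/def2-SVP in the gas phase, counted from the minimum at the reactant end of the path; how far a bond has come means the share made of its change in Wiberg bond order between the path's two ends. 29.7 kcal/mol is the barrier, +0.9 kcal/mol the reaction energy. At the saddle point C1-C5 measures 2.15 Å (bond order 0.44) and C4-C10 measures 2.08 Å (bond order 0.46). At the saddle point the two breaking bonds have come 53% of their way on the mean; its class, 43 steps computed alike, has a median of 50%, with eight of ten from 49% to 50%: this step lies over the upper end of that span. Of these steps the half with a reaction energy of -10.3 kcal/mol or under has its saddle points at a median of 49%, the other half at 50%: within a point of each other: in this class the two halves do not part; this step is of the less downhill half. Beside two other classes computed alike, from the most downhill on, each with its median reaction energy and the median of how far the bonds have come at its saddle points: a 1,3-dipolar cycloaddition of an azomethine ylide to an alkyne, 123 steps: -67.2 kcal/mol, 21%; this step's class, 43 steps: -10.3 kcal/mol, 50%; a [1,5]-sigmatropic hydrogen shift, 508 steps: -3.4 kcal/mol, 49%. In this step's class the bonds have come within one point of the class's median in eight of ten or more of the steps: so much to allow for on a next step of the class.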